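Two new bonds have to be made in `CCO/[CH:6]=[CH:8]/[CH:4]=[CH:5]/CCC[CH:7]=[CH2:2]>>CCO[C@@H:6]1[CH2:2][C@H:7]2CCC[C@@H:5]2[CH:4]=[CH:8]1`: C5-C7 and C6-C2. Nothing breaks outright as drawn. In the same step, C5-C4 drops to a single bond, C8-C6 drops to a single bond, C7-C2 drops to a single bond, and C4-C8 rises to a double bond. As drawn, from left to right, this step is an intramolecular Diels-Alder reaction.

Reading the structures: the reactant is an open chain with an ethoxy group on C6, a terminal alkene made of C7 and C2, and three methylene groups linking C5 to C7. The product as drawn has a six-membered ring fused to a five-membered ring, and the ethoxy group stands on the six-membered ring.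

Note for later: all the geometries come from one level. The saddle point and the minima on both sides were optimised at B3LYP-D3(BJ)/def2-SVP in the gas phase, and the saddle point found there has a trans ring fusion. M06-2X/6-31G(d) and M06-2X/6-311+G(d,p) are single points on those same structures. What I want to pin down: which way does each single-point level shift the barrier, and by how much? How high is the barrier at each level? What does the reaction energy come to at each one?

Convention for these notes: unless something else is named, an energy here is an electronic energy at B3LYP-D3(BJ)/def2-SVP in the gas phase and a barrier is counted from the reactant at its lowest located minimum.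

Shifts get written down ahead of the barriers themselves, one single-point level at a time. Taking M06-2X/6-31G(d) to begin with, set against B3LYP-D3(BJ)/def2-SVP, M06-2X/6-31G(d)//B3LYP-D3(BJ)/def2-SVP raises the barrier, counted from the reactant at its lowest located minimum, by 1.8 kcal/mol; both barriers are in electronic energy in the gas phase. Taking M06-2X/6-311+G(d,p) next, set against B3LYP-D3(BJ)/def2-SVP, M06-2X/6-311+G(d,p)//B3LYP-D3(BJ)/def2-SVP raises the barrier, counted from the reactant at its lowest located minimum, by 3.3 kcal/mol; both barriers are in electronic energy in the gas phase.

Now the heights, in that same order, opening with the level of the geometry. The step needs a barrier that comes to 25.7 kcal/mol above the reactant at its lowest located minimum, in electronic energy at B3LYP-D3(BJ)/def2-SVP in the gas phase. Next comes a barrier that comes to 27.5 kcal/mol above the reactant at its lowest located minimum, in electronic energy at M06-2X/6-31G(d)//B3LYP-D3(BJ)/def2-SVP in the gas phase. Then comes a barrier that comes to 29.0 kcal/mol above the reactant at its lowest located minimum, in electronic energy at M06-2X/6-311+G(d,p)//B3LYP-D3(BJ)/def2-SVP in the gas phase.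

Now the reaction energies, again in the same order. The step as drawn has a reaction energy that comes to -26.0 kcal/mol between the reactant and the product, each at its lowest located minimum, in electronic energy at B3LYP-D3(BJ)/def2-SVP in the gas phase. Next comes a reaction energy that comes to -32.4 kcal/mol between the reactant and the product, each at its lowest located minimum, in electronic energy at M06-2X/6-31G(d)//B3LYP-D3(BJ)/def2-SVP in the gas phase. Then comes a reaction energy that comes to -28.8 kcal/mol between the reactant and the product, each at its lowest located minimum, in electronic energy at M06-2X/6-311+G(d,p)//B3LYP-D3(BJ)/def2-SVP in the gas phase.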